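Which bond has to be made and which has to be broken in `C1CCN([C@@H:7]2C[CH:8]=[CH:6][CH:1]=[CH:3]2)C1>>C1CCN([C:7]2=[CH:3][CH:1]=[CH:6][CH2:8]C2)C1`?

The step drawn here, read from left to right, is a [1,5]-sigmatropic hydrogen shift.

H7-C7 breaks and H7-C8 forms: one bond is lost, one bond is new, and H7 is the atom they share. What is the molecule on the left? It is a cyclohexadiene, a ring of six carbons. Go round it from C7 and you meet C3, C1, C6, C8 and one unlabelled methylene carbon, which is bonded to both C8 and C7. C3-C1 and C6-C8 are its two double bonds, and the single bond C1-C6 joins them.

What sits at the reacting atoms? C7 is the saturated ring carbon, drawn as a stereocentre. Beyond its two ring neighbours it bears H7 and a pyrrolidine, bound through the nitrogen. No bond of that five-membered ring changes. C3, C1, C6 and C8 each bear one hydrogen and no other substituent.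

Where does H7 end up? Take the chain C7, C3, C1, C6, C8: it holds five carbons, and H7 starts at one end of it and finishes at the other. Now look along that chain at the bonds between the carbons. C7-C3 rises to a double bond, and C3-C1 drops to a single bond. C1-C6 rises to a double bond, and C6-C8 drops to a single bond.

What is new in the product? You still have a six-membered ring with two double bonds, and they now share the single bond C3-C1. C7 is a doubly bonded ring carbon with the pyrrolidine as its one substituent. C8 bears the former H7 beside its own hydrogen, and it is now a methylene carbon bonded to the unlabelled methylene carbon.

In this class one molecule passes through the saddle point; level, geometries and harmonic frequencies: B3LYP-D3(BJ)/def2-SVP; an ideal gas, 298.15 K, 1 atm; barriers count from the reactant at its lowest located minimum.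

A Gibbs free energy of activation adds to the electronic barrier the changes in zero-point energy, thermal enthalpy and, times minus the temperature, entropy.

This reaction's barrier: 33.8 kcal/mol in electronic energy, 31.8 kcal/mol in free energy; the correction is -2.0 kcal/mol.

610 reactions of the class are counted: their median correction is -1.9 kcal/mol, and four of five run from -2.9 kcal/mol to -1.1 kcal/mol; here it lies inside that range.

A margin of 1.0 kcal/mol around the electronic barrier less 1.9 kcal/mol took in at least four in five of these reactions: keep it for a further reaction.

33.8 kcal/mol less 1.9 kcal/mol leaves 31.9 kcal/mol; computed: 31.8 kcal/mol; the gap, 0.1 kcal/mol, lies inside the margin.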